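Which groups sit on or next to the reacting atoms in `CS[C:4]([O:3][CH2:1][C:5](C=O)=[CH2:9])=[S:2]>>CS[C:4](=[O:3])[S:2][CH2:9][C:5](C=O)=[CH2:1]`? C4 bears a methylsulfanyl group, a double bond to S2 and a single bond to O3. O3 is bonded to the methylene carbon C1, and C1 is bonded to C5. C5 carries a formyl group and a double bond to C9, the terminal methylene carbon.

As drawn, from left to right, this step is a concerted [3,3] rearrangement of an O-allylic thiono compound to the S-allylic thiolo compound.

Which single bonds are made and lost? S2-C9 forms and O3-C1 breaks, and the allylic chain is then attached through sulfur, with C9 as its attached end.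

What else is new in the product `[CH2:1]=[C:5](C=O)[CH2:9][S:2][C:4](=[O:3])SC`? C4-O3 rises to a double bond and S2-C4 drops to a single bond, giving C4 a carbonyl oxygen and two sulfur neighbours. C1-C5 rises to a double bond and C5-C9 drops to a single bond, leaving C1 as the terminal methylene carbon.

Which atoms make up the ring at the saddle point? In the calculation O3, C4, S2, C9, C5 and C1 form a ring of six atoms there, in the boat shape.

Counted from the reactant at its lowest located minimum: electronic energies, gas phase, geometries from B3LYP-D3(BJ)/def2-SVP throughout.

The barrier of this step: 22.9 kcal/mol at B3LYP/def2-SVP; 21.1 kcal/mol at B3LYP-D3(BJ)/def2-SVP; the move, -1.8 kcal/mol.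

The class's own record, 201 steps computed alike: a median move of -2.2 kcal/mol, eight of ten from -3.5 kcal/mol to -1.0 kcal/mol: this step lies inside that span.

The barrier at B3LYP-D3(BJ)/def2-SVP of a next step computed alike is estimated by its barrier at B3LYP/def2-SVP with the class's median added, give or take 1.3 kcal/mol: in the class itself that held for eight of ten or more of the steps.

Left as it stands, this step's 22.9 kcal/mol at B3LYP/def2-SVP lies 1.8 kcal/mol from its barrier at B3LYP-D3(BJ)/def2-SVP; adding the median gives 20.7 kcal/mol and leaves 0.4 kcal/mol: within the allowance.

The 201 steps counted include this step.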